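`C/[CH:3]=[N:4]/[C:8](N)=[C:6](\C)N`

Bonds in play: C6-C3, C8-C6, C8-N4 and C3-N4, in `C/[CH:3]=[N:4]/[C:8](N)=[C:6](\C)N>>C[CH:3]1[N:4]=[C:8](N)[C:6]1(C)N`. The bonds that change in this step: a carbon-carbon bond forms, a carbon-nitrogen single bond becomes a double bond, a carbon-carbon double bond becomes a single bond and a carbon-nitrogen double bond becomes a single bond; the members of its class, steps that start from one molecule, drawn from a public data set and recomputed here, share this pattern. The sorting looks at the changing bonds and at which of them share an atom, at nothing beyond in the molecule; the members hold up to 10 non-hydrogen atoms. The reactant is a single open-chain molecule, and its reacting stretch runs C3, N4, C8, C6. C3 is a carbon with one hydrogen and a methyl group on it, joined to N4 by a double bond. N4 carries no hydrogen and has a single bond onward to C8. C8 bears an amino group and a double bond to C6. C6, at the end of the stretch, bears a methyl group and an amino group. As drawn, the methyl group on C3 stands trans to C8 across C3-N4, and the methyl group on C6 stands cis to N4 across C8-C6. The step joins the two ends of the stretch: C6-C3 forms, C3-N4 drops to a single bond, C8-C6 drops to a single bond, and C8-N4 rises to a double bond. At the saddle point the reacting atoms form a ring of four atoms. New in the product is a four-membered ring with its one double bond at C8-N4; C3 now bears its methyl group, its hydrogen, N4 and C6, and C6 bears its methyl group, its amino group, C8 and C3. Counted from the minimum at the reactant end of the path: electronic energies, gas phase, geometries from B3LYP-D3(BJ)/def2-SVP throughout. Between M06-2X/def2-TZVP and ωB97M-V/def2-TZVP this step's barrier moves by -1.8 kcal/mol: from 30.0 kcal/mol to 28.2 kcal/mol. In its class, 289 steps computed alike, the same change comes to -2.1 kcal/mol in the median and to between -2.8 kcal/mol and -1.5 kcal/mol in eight of ten: this step lies inside that span. For a next step computed alike expect the barrier at ωB97M-V/def2-TZVP within 0.7 kcal/mol of its barrier at M06-2X/def2-TZVP plus the class's median: eight of ten or more of the counted steps lay inside. With nothing added this step's barriers at M06-2X/def2-TZVP and at ωB97M-V/def2-TZVP lie 1.8 kcal/mol apart; the sum with the median, 27.9 kcal/mol, is 0.3 kcal/mol off, within the allowance. The 289 steps counted include this step.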